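Let us begin with what we can read off the board. The dipole is `[CH2:9]=[NH+:8][CH2-:6]`: C9 and C6 are its two carbon ends, and N8 stands between them and bears one hydrogen. Each end carries two hydrogens and no other group. As drawn, N8 has the formal positive charge and C6 the formal negative charge. The other molecule is the alkene `C[C:4](C)=[CH:3]C1CC1`. Its C4 bears two methyl groups, and its C3 bears one hydrogen and a cyclopropyl group.

Now we bring the two molecules together on the board: `[CH2:9]=[NH+:8][CH2-:6].C[C:4](C)=[CH:3]C1CC1>>C[C:4]1(C)[CH2:9][NH:8][CH2:6][C@@H:3]1C1CC1`. Two bonds form, C9-C4 and C6-C3. C4-C3 drops to a single bond, and C9-N8 drops to a single bond. Counting round the drawn product, we pass N8, C6, C3, C4 and C9, so a five-membered ring closes, with the two methyl groups on C4 and the cyclopropyl group on C3.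

Where, then, is the fork? Both paths make the same two bonds and reach the same structure as drawn, `CC1(C)CNC[C@@H]1C1CC1`. They differ by name: one is the exo path and the other the endo path, and the name goes by the cyclopropyl group.

The forecaster reasoned that the two names would reduce to where the cyclopropyl group on C3 would point, since the dipole would bring no groups of its own. It reasoned that on the endo path this group would stand close to the nitrogen and its hydrogen. It reasoned that on the exo path the group would point into open space. The forecaster argued that a slight attraction between the ring and that hydrogen would be outweighed by the ring's contact with the dipole. The forecaster thought that the methyl groups on C4 would fail to discriminate between the two paths. The forecaster expected that the exo transition state would lie lower.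

The setting, unless another is named: electronic energy, ωB97M-V/def2-TZVP//B3LYP-D3(BJ)/def2-SVP, the gas phase, with a barrier measured from the separated molecules. On the two barriers, the blind forecast that the exo path would have the lower barrier does not hold: the barrier in electronic energy above the separated molecules at ωB97M-V/def2-TZVP//B3LYP-D3(BJ)/def2-SVP in the gas phase on the exo path, 3.7 kcal/mol, and that on the endo path, 4.6 kcal/mol, are about the same.

Now we go to the saddle points and look at the bonds in the making. By bond order is meant the Wiberg bond order in the IAO basis, at B3LYP-D3(BJ)/def2-SVP. The five reacting atoms form a ring at each transition state. On the exo path the optimised structure has C9-C4 at 2.42 Å and C6-C3 at 2.52 Å at the exo transition state. At the exo transition state, C9-C4 and C6-C3 are about equally far along. The endo saddle point has C9-C4 at 2.48 Å and C6-C3 at 2.47 Å at the endo transition state, and C6-C3 and C9-C4 are about equally far along at the endo transition state. Set side by side, the two paths are about the same in the share of its change in bond order that C9-C4 has made and the share of its change in bond order that C6-C3 has made, all at the transition state.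

How wide is the gap in energy? In the calculation, the barrier in electronic energy above the separated molecules at ωB97M-V/def2-TZVP//B3LYP-D3(BJ)/def2-SVP in the gas phase of the endo path and that of the exo path lie 0.9 kcal/mol apart, which counts as about the same. The exo path and the endo path lie too close to name a winner.

Now the lengths, one bond at a time. For the bond at C4, C9-C4 at the endo transition state, 2.48 Å, is longer than that bond at the exo transition state, 2.42 Å. For the bond at C3, C6-C3 at the exo transition state, 2.52 Å, is longer than that bond at the endo transition state, 2.47 Å. Inside the exo structure, C6-C3 at the exo transition state, 2.52 Å, is longer than C9-C4, 2.42 Å. Inside the endo structure, C9-C4 at the endo transition state, 2.48 Å, and C6-C3, 2.47 Å, are about the same.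

And the place of each saddle point along its path? The transition state is early in both paths. Each path ends at the drawn product, and the reaction energy in electronic energy between the separate, relaxed molecules of the two sides at ωB97M-V/def2-TZVP//B3LYP-D3(BJ)/def2-SVP in the gas phase on the exo path, -71.0 kcal/mol, and that on the endo path, -71.0 kcal/mol, are about the same. One more pair of barriers stands on the board: the barrier in electronic energy above the separated molecules at B3LYP-D3(BJ)/def2-SVP in the gas phase on the exo path, 1.5 kcal/mol, and that on the endo path, 2.2 kcal/mol, are about the same.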